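`C[C@H:7]1[CH:6]=[C:1](Cl)[CH2:8][O:2][C:4]1=O`

The one position that varies in this series is the group on C1, and four groups are tried there: chloro, fluoro, 4-nitrophenyl and trifluoromethyl. The four starting materials are `C[C@H]1C=C(Cl)COC1=O`, `C[C@H]1C=C(F)COC1=O`, `C[C@@H]1C=C(c2ccc([N+](=O)[O-])cc2)COC1=O` and `C[C@@H]1C=C(C(F)(F)F)COC1=O`. Each one is a six-membered ring holding an ester group and one carbon-carbon double bond, with a methyl group on the ring carbon next to the carbonyl.

When I look at a ring like this, I ask what can leave. Here it is carbon dioxide, and the chloro member shows the change that all four share: `C[C@H:7]1[CH:6]=[C:1](Cl)[CH2:8][O:2][C:4]1=O>>C/[CH:7]=[CH:6]/[C:1](Cl)=[CH2:8].O=[C:4]=[O:2]`. The atom labels run the same way in the other three. C7-C4 breaks and C8-O2 breaks. The ring opens at these two places, and C4 leaves with O2 as carbon dioxide. Two bonds break, and no new bond forms between atoms that were apart. C7-C6 rises to a double bond, C1-C8 rises to a double bond, O2-C4 rises to a double bond, and C6-C1 drops to a single bond. What stays behind is the diene `[CH2:8]=[C:1](Cl)/[CH:6]=[CH:7]/C`, or its counterpart in the other members. The diene keeps the methyl group on C7 at one end, a methylene end at C8, and the varied group on the inner carbon C1.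

Now, where does the variation sit relative to all this? The group stands on C1. Neither bond that breaks touches C1. C1 lies one bond from C8, the carbon that gives up the oxygen, and one bond from C6. It lies two bonds from C7 and two bonds from O2, and three bonds from C4 in either direction around the ring.

As drawn, the members fall into two pairs. In the chloro and fluoro members a halogen atom sits directly on C1. In the 4-nitrophenyl and trifluoromethyl members a carbon atom sits on C1: a benzene ring carbon in one, and a carbon bearing three fluorine atoms in the other. Four questions are open. How high is the climb in each member? Where on the way does the transition state stand? How do the two breaking bonds share the work? And what else changes from member to member along with the climb?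

For everything that comes next, energies are given in electronic energy at ωB97M-V/def2-TZVP//B3LYP-D3(BJ)/def2-SVP in the gas phase, unless something else is named, and a barrier is counted from the reactant at its lowest located minimum. Start with the pair that has a halogen on C1: the barrier in electronic energy above the reactant at its lowest located minimum at ωB97M-V/def2-TZVP//B3LYP-D3(BJ)/def2-SVP in the gas phase for the chloro member, 46.4 kcal/mol, and that for the fluoro member, 46.8 kcal/mol, are about the same. For the pair with a carbon on C1, the barrier in electronic energy above the reactant at its lowest located minimum at ωB97M-V/def2-TZVP//B3LYP-D3(BJ)/def2-SVP in the gas phase for the 4-nitrophenyl member, 45.1 kcal/mol, and that for the trifluoromethyl member, 45.4 kcal/mol, are about the same. Over the four members the calculation gives a range of 1.7 kcal/mol between the lowest and the highest value of the barrier in electronic energy above the reactant at its lowest located minimum at ωB97M-V/def2-TZVP//B3LYP-D3(BJ)/def2-SVP in the gas phase in the series.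

Next comes the inside of the transition state, and here bond orders and charges are the tools: by bond order is meant the Wiberg bond order in the IAO basis, by charge the IAO charge, at B3LYP-D3(BJ)/def2-SVP. Where between ring and fragments does the structure stand? The transition state is central in all four members. How far have the breaking bonds come in each member? The two breaking bonds have made 52% of their change in bond order on average at the transition state of the fluoro member, and the two breaking bonds have made 53% of their change in bond order on average at the transition state of the chloro member. Turning to the other pair, the two breaking bonds have made 54% of their change in bond order on average at the transition state of the 4-nitrophenyl member, and the two breaking bonds have made 54% of their change in bond order on average at the transition state of the trifluoromethyl member.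

Which of the two breaking bonds has moved further? At the transition state of the chloro member, C8-O2 is further along than C7-C4, and at the transition state of the fluoro member, C7-C4 is less advanced than C8-O2. In the other pair, at the transition state of the 4-nitrophenyl member, C7-C4 is less advanced than C8-O2, and at the transition state of the trifluoromethyl member, C7-C4 is less advanced than C8-O2.

How evenly do the two breaks run in each member? The computed structures of the halogen pair carry a synchronicity of 0.74 at the transition state of the fluoro member and a synchronicity of 0.77 at the transition state of the chloro member. The other pair carries a synchronicity of 0.79 at the transition state of the 4-nitrophenyl member and a synchronicity of 0.83 at the transition state of the trifluoromethyl member.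

A chemist also likes to see a real distance, and the bond to the carbonyl carbon is the one to measure. The optimised structures have a C7-C4 distance of 1.80 Å at the transition state of the fluoro member and a C7-C4 distance of 1.83 Å at the transition state of the chloro member. For the remaining pair they have a C7-C4 distance of 1.85 Å at the transition state of the 4-nitrophenyl member and a C7-C4 distance of 1.87 Å at the transition state of the trifluoromethyl member.

C8 stands right beside the varied position and is also the carbon that gives up the oxygen. What charge does it carry at the transition state? In rising order of the charge on C8 at the transition state: the fluoro member, -0.13 e; the chloro member, -0.10 e, and the 4-nitrophenyl member, -0.09 e, and the trifluoromethyl member, -0.08 e, about the same.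

Last comes the energy of the whole change, from the ring to the two separate products. For these four members, in rising order of the reaction energy in electronic energy between the separate, relaxed molecules of the two sides at ωB97M-V/def2-TZVP//B3LYP-D3(BJ)/def2-SVP in the gas phase: the fluoro member, -3.9 kcal/mol; the chloro member, -1.8 kcal/mol; the 4-nitrophenyl member, -0.2 kcal/mol, and the trifluoromethyl member, 0.2 kcal/mol, about the same. Does the reaction energy go along with the barrier here?

Among the four members, in every pair that differs in both, the lower barrier in electronic energy above the reactant at its lowest located minimum at ωB97M-V/def2-TZVP//B3LYP-D3(BJ)/def2-SVP in the gas phase goes with the higher reaction energy between the separate, relaxed molecules of the two sides.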